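Given `CC[C:8](C)=[N+:9]=[N-:7].COC[N:5]=[CH2:1]>>CC[C@:8]1(C)[N:9]=[N:7][N:5](COC)[CH2:1]1`, which bonds change, and how large is the barrier of this step?

The ring of atoms in which the bonds change has five members at the saddle point: C8, N9, N7, N5 and C1, in that sequence around the ring. As drawn, from left to right, this step is a 1,3-dipolar cycloaddition of a diazo compound to an imine.

The diazo compound is `CC[C:8](C)=[N+:9]=[N-:7]`. Its carbon C8 carries a methyl group and an ethyl group and bears no hydrogen. C8 is double-bonded to N9, and N9 is double-bonded to the terminal nitrogen N7. The drawing places a formal positive charge on N9 and a formal negative charge on N7.

The imine is `COC[N:5]=[CH2:1]`. Its C1 is a methylene end, double-bonded to N5. N5 carries a methoxymethyl group, attached through that group's methylene carbon, which stands between N5 and the ether oxygen. The imine carries no formal charge.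

Two bonds form. C8-C1 joins the carbon of the diazo compound to the methylene end of the imine, and N7-N5 joins the terminal nitrogen of the diazo compound to the imine nitrogen. C8-N9 drops to a single bond. C1-N5 drops to a single bond. No bond breaks as drawn, and the product keeps every atom of both reactants.

The product `CC[C@@:8]1(C)[CH2:1][N:5](COC)[N:7]=[N:9]1` holds a new five-membered ring. C8 now bears four different groups: methyl, ethyl, N9 and C1. The drawing shows one configuration at this carbon. N5 now bears three single bonds, to N7, to C1 and to the methoxymethyl group. The one double bond of the ring stands between N9 and N7, and the drawn product has no formal charges.

B3LYP-D3(BJ)/def2-SVP for energies, geometries and harmonic frequencies alike, ideal gases at 298.15 K and 1 atm each; in this class two molecules meet at the saddle point, and barriers count from the separated molecules. A Gibbs free energy of activation adds to the electronic barrier the changes in zero-point energy, thermal enthalpy and, times minus the temperature, entropy. 7.1 kcal/mol in electronic energy, 22.3 kcal/mol in free energy: a correction of +15.2 kcal/mol. Two molecules become one unit at the saddle point, so free motion turns into vibration: the entropy term alone comes to +14.4 kcal/mol. In the 54 reactions counted for this class the median correction is +14.7 kcal/mol, four in five from +13.8 kcal/mol to +15.8 kcal/mol; here it lies inside that range. A margin of 1.1 kcal/mol around the electronic barrier plus 14.7 kcal/mol took in at least four in five of these reactions: keep it for a further reaction. Here: 7.1 kcal/mol plus 14.7 kcal/mol makes 21.8 kcal/mol, against 22.3 kcal/mol computed: 0.5 kcal/mol apart, inside the margin.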